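`c1(-c2ccccc2)nc(-c2ccccc2)[c:3]([o:5]1)[NH:7][C:1]([CH:6]1CC1)=[O:2]`

A: C1 carries O2 and a cyclopropyl ring through C6, while N7 carries H7 and an oxazole ring through C3. Each remaining ring carbon of that oxazole holds a phenyl group, and its ring oxygen O5 sits on C3. The whole molecule is `c1(-c2ccccc2)nc(-c2ccccc2)[c:3]([o:5]1)[NH:7][C:1]([CH:6]1CC1)=[O:2]`.

B: The moving part is C1-N7. The step is a turn about the bond from carbon to nitrogen of an N-aryl amide.

A: What supplied the numbers?

B: Both geometries and energies were produced by OrbMol v2 (a neural network potential).

A: The forecaster saw only the drawing and the motion. It took the start, with C3 on the oxygen side, as the usual geometry of a secondary amide, with the ring lying nearly in the amide plane and sharing the nitrogen lone pair. It reasoned that the end, with H7 beside O2, pushed the oxazole ring against the cyclopropyl group, forcing a twist that cost conjugation and gave up a favourable dipole alignment, and it therefore placed the end above the start. For the barrier, it saw that the partial double bond between C1 and N7 had to break. It judged this cheaper than in a simple alkyl amide, as the ring competed for the lone pair and the cyclopropyl group donated into the carbonyl. At the transition state it pictured the lone pair perpendicular to the carbonyl system, with C1-N7 stretched almost to a single bond.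

B: Then the calculation.

A: How do the atoms on N7 travel?

B: At the outset C3 stands on the side of O2, and at the finish H7 does. The torsion O2-C1-N7-H7 is about 175° at the outset, 65° at the top and about 0° at the finish. The torsion angle O2-C1-N7-C3 is about 0° at the outset, -58° at the top and about 170° at the finish.

A: What does N7 look like at the top?

B: At the top both groups on N7 lean toward O2, one on each face of the carbonyl plane. At the top the total of the bond angles around N7 comes to about 335°; it is 360° at the outset and 360° at the finish.

A: And the bonds at C1?

B: C1-N7 moves from 1.38 Å at the outset to 1.47 Å at the top and to 1.39 Å at the finish. On the axis at the saddle point the forecaster said 1.44 Å, which is 0.03 Å too short. C1-O2 passes from 1.21 Å through 1.20 Å at the top to 1.21 Å. At the outset C1-C6 is 1.49 Å, at the top 1.47 Å, at the finish 1.48 Å.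

A: What stands behind the energies?

B: The potential approximates ωB97M-V/def2-TZVPD.

A: Give me those energies.

B: Counting starts at the first minimum, in gas-phase electronic energy. The path passes through a saddle point 13.5 kcal/mol above the start. The path was followed from one initial conformer. The forecast of 16.0 kcal/mol for the barrier was 2.5 kcal/mol too high. The end lies 2.3 kcal/mol below the start. For the end minus the start the forecast came to 3.0 kcal/mol, 5.3 kcal/mol too high. The finish then faces a barrier of 15.8 kcal/mol for the way back. Only one of the two ways over the top was followed.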